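In `C1COC([C@H:5]2[CH:3]=[CH:4][S:8]2)O1>>C1COC(/[CH:5]=[CH:3]/[CH:4]=[S:8])O1` the bond that has to break is S8-C5. As drawn, from left to right, this step is a four-electron ring opening of a 2H-thiete. The reactant is a four-membered ring of S8, C5, C3 and C4, with one sulfur and three carbons. C3 and C4 carry the ring's double bond, and each bears one hydrogen. C4 is bonded to S8, and S8 also holds C5, the saturated ring carbon and the one stereocentre. C5 bears one hydrogen and a five-membered cyclic acetal, joined through the carbon between its two oxygens. C4-C3 drops to a single bond, C3-C5 rises to a double bond, and S8-C4 rises to a double bond. The product is an open-chain thioaldehyde: S8 is the terminal sulfur on C4, and the new C3-C5 double bond is drawn trans, with the acetal on C5 opposite C4. Barriers from the reactant at its lowest located minimum, in electronic energy, in the gas phase, on geometries optimised at B3LYP-D3(BJ)/def2-SVP. 28.8 kcal/mol at M06-2X/def2-TZVP, 28.7 kcal/mol at ωB97M-V/def2-TZVP: this step's barrier moves by -0.1 kcal/mol between the two. The median move among 106 steps of its class computed alike is 0.0 kcal/mol; between -0.2 kcal/mol and +0.6 kcal/mol fall eight of ten moves: this step lies inside that span. A small median move, 0.0 kcal/mol: the allowance is what to mind; take what M06-2X/def2-TZVP gives for the barrier of a next step computed alike, add the class's median, and the result estimates the ωB97M-V/def2-TZVP barrier within an allowance of 0.6 kcal/mol: it held in eight of ten or more of these steps. The bare distance between this step's two barriers is 0.1 kcal/mol; after the median is added the sum, 28.8 kcal/mol, stands 0.1 kcal/mol away, within the allowance. This step belongs to the 106 steps counted.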